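The two partners are `C[C:5](N)=[O:8]` and `[H]/N=[CH:9]/[NH2:6]`. In the first, the carbonyl carbon C5 carries a methyl group and an amino group and is doubly bonded to O8. In the second, the central carbon C9 carries the hydrogen H9 and sits between an imine nitrogen and the amino nitrogen N6, which bears H6. Written with its labels the step is `C[C:5](N)=[O:8].[H]/N=[CH:9]/[NH2:6]>>C[CH:5](N)[OH:8].N=[C:9]=[NH:6]`. Two hydrogens change hands. C9-H9 breaks and C5-H9 forms, which places a hydrogen on the former carbonyl carbon. N6-H6 breaks and O8-H6 forms, which turns the oxygen into a hydroxyl group. C5-O8 drops to a single bond, and N6-C9 rises to a double bond. The products are `C[CH:5](N)[OH:8]` and `N=[C:9]=[NH:6]`. The six reacting atoms C5, O8, H6, N6, C9 and H9 close a ring at the transition state.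

From the structures alone a forecaster reasoned as follows. The forecaster argued that the amide would give up its stabilisation on becoming the product with the hydroxyl group, and that the cumulated product would be the costlier form of the other partner. The step was therefore expected to be unfavourable in energy, with a transition state that should resemble the products. The forecaster held that the amino group on C5 should make that carbon a poorer recipient of H9, and that the methyl group would add some further resistance; it guessed the barrier on these considerations. On the sequence, the forecaster pictured the oxygen drawing H6 as the carbonyl polarises, so that the bond from nitrogen to H6 would loosen ahead of the making of the bond from oxygen to H6. The forecaster thought that both hydrogens would pass over one saddle with no intermediate between them.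

Two conventions are needed for what comes next. For the energies, barriers are counted from the complex of the two partners; unless something else is named they are given in electronic energy, in the gas phase, at B3LYP-D3(BJ)/def2-SVP. For the bonds, by bond order is meant the Wiberg bond order in the IAO basis.

At the reactant end of the path the things to look at are the two hydrogens and the atoms that hold them. The calculation gives a point where, 3% into the stretch of the path in which the bonds change, the electronic energy at B3LYP-D3(BJ)/def2-SVP in the gas phase stands at 25.0 kcal/mol above the complex of the two partners; C5-H9 is 1.75 Å long (bond order 0.06), O8-H6 is 1.63 Å long (0.10), C9-H9 is 1.07 Å long (0.87), N6-H6 is 1.03 Å long (0.81).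

The next matter is where the saddle stands between the two ends. In the calculation, the transition state lies at 45% of the stretch of the path in which the bonds change. How far the four bonds have come there is a separate measure, and the blind forecast that the transition state would be late holds: judged by how far the bond changes have come, the transition state is late. For the hydrogen H6, at the transition state, N6-H6 and O8-H6 are about equally far along. On the sequence of its two bonds: the blind forecast that N6-H6 would change before O8-H6 along the path does not hold: along the path O8-H6 and N6-H6 change together. As to the form of the path: the forecast that the path would run in one stage holds: along the path the bonds change in one stage.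

The height of the saddle is then the question. The calculation gives a barrier of 59.4 kcal/mol in electronic energy above the complex of the two partners at B3LYP-D3(BJ)/def2-SVP in the gas phase. A single-point energy on the same geometry gives a barrier of 65.9 kcal/mol in electronic energy above the complex of the two partners at ωB97M-V/def2-TZVP//B3LYP-D3(BJ)/def2-SVP in the gas phase. Against the path's own value, the blind forecast of 48.0 kcal/mol for the barrier in electronic energy above the complex of the two partners at B3LYP-D3(BJ)/def2-SVP in the gas phase came out 11.4 kcal/mol too low.

It remains to see where H9 and H6 stand at the product end, and what the energy is there. In the calculation, 97% into the stretch of the path in which the bonds change, the electronic energy at B3LYP-D3(BJ)/def2-SVP in the gas phase stands at 43.6 kcal/mol above the complex of the two partners; C5-H9 is 1.10 Å long (bond order 0.88), O8-H6 is 0.98 Å long (0.76), C9-H9 is 1.84 Å long (0.05), N6-H6 is 1.75 Å long (0.11).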